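Good morning, everyone. Today you have one pair of starting structures and two ways for them to join. Here is the first molecule, `C[N+:3](=[CH2:7])[N-:6]C(=O)C(F)(F)F`. Look at its atoms: N3 carries the positive charge and a methyl group, and it is double-bonded to the methylene end, C7. Next to it sits N6, with the negative charge and the trifluoroacetyl group. Here is the partner, `Clc1cccc([C:8]#[CH:4])c1`. Its triple bond joins C4, which bears a hydrogen, to C8, which bears the chlorophenyl ring.

What can these two do? C7 and N6 must each find a carbon of the triple bond, and there are two ways to assign them. One is the substituted carbon at nitrogen path, drawn as `C[N+:3](=[CH2:7])[N-:6]C(=O)C(F)(F)F.Clc1cccc([C:8]#[CH:4])c1>>C[N:3]1[CH2:7][CH:4]=[C:8](c2cccc(Cl)c2)[N:6]1C(=O)C(F)(F)F`. Here C7-C4 forms and N6-C8 forms. The other is the substituted carbon at carbon path, drawn as `C[N+:3](=[CH2:7])[N-:6]C(=O)C(F)(F)F.Clc1cccc([C:8]#[CH:4])c1>>C[N:3]1[CH2:7][C:8](c2cccc(Cl)c2)=[CH:4][N:6]1C(=O)C(F)(F)F`. Here C7-C8 forms and N6-C4 forms. What do the two paths share? On each, C7-N3 drops to a single bond, and C4-C8, drawn triple at the start, is drawn double at the end. Each product contains a five-membered ring. What differs is where the chlorophenyl ring ends up.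

That leaves you with three open questions. How far have the new bonds come at each transition state? How high is each barrier? And what sets the two transition states apart?

A word on terms: by bond order is meant the Wiberg bond order in the IAO basis, at B3LYP-D3(BJ)/def2-SVP. Take the substituted carbon at nitrogen path. C7-C4 has covered 37% of the way to its product bond order at the transition state of the substituted carbon at nitrogen path, while N6-C8 has covered 12% of the way to its product bond order. Now turn to the rival path. C7-C8 has covered 28% of the way to its product bond order at the transition state of the substituted carbon at carbon path, and N6-C4 has covered 27% of the way to its product bond order.

On to the energies, with one convention for you to note: unless the sentence names something else, read every energy as electronic energy at ωB97M-V/def2-TZVP on geometries from B3LYP-D3(BJ)/def2-SVP in the gas phase and every barrier as measured from the separated molecules. How high are the two barriers, then? In the calculation, the barrier in electronic energy above the separated molecules at ωB97M-V/def2-TZVP//B3LYP-D3(BJ)/def2-SVP in the gas phase on the substituted carbon at nitrogen path, 12.2 kcal/mol, and that on the substituted carbon at carbon path, 12.7 kcal/mol, are about the same. Can you separate the paths by that energy? The barrier in electronic energy above the separated molecules at ωB97M-V/def2-TZVP//B3LYP-D3(BJ)/def2-SVP in the gas phase of the substituted carbon at carbon path and that of the substituted carbon at nitrogen path lie 0.5 kcal/mol apart, which counts as about the same. For the verdict, the substituted carbon at nitrogen path and the substituted carbon at carbon path lie too close to name a winner. And what about the products? The reaction energy in electronic energy between the separate, relaxed molecules of the two sides at ωB97M-V/def2-TZVP//B3LYP-D3(BJ)/def2-SVP in the gas phase on the substituted carbon at nitrogen path, -58.6 kcal/mol, and that on the substituted carbon at carbon path, -58.8 kcal/mol, are about the same.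

Now look at the transition states themselves. How far has each path come overall? The mean share of their change in bond order that the two forming bonds have made at the transition state of the substituted carbon at nitrogen path, 25%, and that at the transition state of the substituted carbon at carbon path, 28%, are about the same. Where do they stand along the reaction? The transition state is early in both paths. Next, compare the two new bonds within each path. Which one has come further on the substituted carbon at nitrogen path? At the transition state of the substituted carbon at nitrogen path, C7-C4 is further along than N6-C8. And on the other path? C7-C8 and N6-C4 are about equally far along at the transition state of the substituted carbon at carbon path. What does the synchronicity give you? The synchronicity at the transition state of the substituted carbon at nitrogen path, 0.49, is smaller than that at the transition state of the substituted carbon at carbon path, 0.97.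

Finally, go back to the barriers once more and set this pair beside the earlier one: the barrier in electronic energy above the separated molecules at B3LYP-D3(BJ)/def2-SVP in the gas phase on the substituted carbon at carbon path, 7.2 kcal/mol, is higher than that on the substituted carbon at nitrogen path, 4.6 kcal/mol.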